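The five-membered ring of `C[C@:2]1([CH:6]=O)[CH:5]=[CH:1][CH:9]=[C:8]1c1ccccc1Cl` has one saturated carbon, C2, which carries a methyl group and a formyl group whose carbon is labelled C6. Two ring carbons stand next to C2. C5 bears a hydrogen, and C8 bears an ortho-chlorophenyl ring. The other two ring atoms, C1 and C9, each bear a hydrogen, and the drawn double bonds are C5-C1 and C9-C8. In the names of the two paths, the group is the aryl ring on C8.

The formyl group is the one that moves, and it has two ring neighbours to reach. Both paths break C6-C2, and they part at the carbon that receives C6. In the shift away from the group, C6-C5 forms: `C[C@:2]1([CH:6]=O)[CH:5]=[CH:1][CH:9]=[C:8]1c1ccccc1Cl>>C[C:2]1=[C:8](c2ccccc2Cl)[CH:9]=[CH:1][C@@H:5]1[CH:6]=O`. Here C2-C8 and C1-C9 rise to double bonds, and C5-C1 and C9-C8 drop to single bonds. The aryl ring then stands on the new double bond, and C5 carries the formyl group and a hydrogen. In the shift onto the substituted carbon, C6-C8 forms: `C[C@@:2]1([CH:6]=O)[CH:5]=[CH:1][CH:9]=[C:8]1c1ccccc1Cl>>C[C:2]1=[CH:5][CH:1]=[CH:9][C@:8]1(c1ccccc1Cl)[CH:6]=O`. Here C2-C5 and C9-C1 rise to double bonds, and C8-C9 and C1-C5 drop to single bonds. C8 then carries both the aryl ring and the formyl group. The reactants drawn for the two paths are mirror images, but either enantiomer can take either path.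

From these structures the forecaster reasoned that C8 would be the poorer terminus. It reasoned that the incoming formyl group would press against the aryl ring and its ortho chlorine at C8. The forecaster thought that the aryl ring would also lose its conjugation with the diene as C8 turned tetrahedral, and that this loss would already be felt at the transition state. The shift to C5 was expected to avoid both penalties, with a small terminus and an aryl ring that would stay conjugated. The forecaster expected that the shift away from the group would have the lower barrier, and it guessed a size for the gap between the two barriers.

Barriers are counted from the reactant at its lowest located minimum; unless something else is named they are given in electronic energy, in the gas phase, at ωB97M-V/def2-TZVP//B3LYP-D3(BJ)/def2-SVP. On the order of the two paths, the blind forecast that the shift away from the group path would have the lower barrier holds: the barrier in electronic energy above the reactant at its lowest located minimum at ωB97M-V/def2-TZVP//B3LYP-D3(BJ)/def2-SVP in the gas phase on the shift away from the group path, 13.3 kcal/mol, is lower than that on the shift onto the substituted carbon path, 14.8 kcal/mol. The blind forecast of 4.0 kcal/mol for the gap by which the shift away from the group path would lie below the other, both barriers taken in electronic energy above the reactant at its lowest located minimum at ωB97M-V/def2-TZVP//B3LYP-D3(BJ)/def2-SVP in the gas phase, came out 2.5 kcal/mol too large. Between the two saddle points, the barrier in electronic energy above the reactant at its lowest located minimum at ωB97M-V/def2-TZVP//B3LYP-D3(BJ)/def2-SVP in the gas phase of the shift away from the group path lies 1.5 kcal/mol below that of the shift onto the substituted carbon path. The shift away from the group path is favoured over the shift onto the substituted carbon path, of the paths computed.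

The changing bonds at each saddle point come next. By bond order is meant the Wiberg bond order in the IAO basis, at B3LYP-D3(BJ)/def2-SVP. The optimised structure for the shift away from the group has lengths of 1.86 Å for C6-C5 and 1.87 Å for C6-C2 at the transition state of the shift away from the group path. In bond order, C6-C5 stands at 45% of its change in bond order, and C6-C2 stands at 52% of its change in bond order. The saddle point of the shift onto the substituted carbon has lengths of 1.89 Å for C6-C8 and 1.91 Å for C6-C2 at the transition state of the shift onto the substituted carbon path. In bond order, C6-C8 stands at 46% of its change in bond order, and C6-C2 stands at 58% of its change in bond order. The transition state is central in both paths.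

For the bond that breaks on both paths, C6-C2 at the transition state of the shift onto the substituted carbon path, 1.91 Å, is longer than that bond at the transition state of the shift away from the group path, 1.87 Å. On the bond-order scale, the share of its change in bond order that C6-C2 has made at the transition state of the shift away from the group path, 52%, is smaller than that at the transition state of the shift onto the substituted carbon path, 58%. Across the whole step, the reaction energy in electronic energy between the separate, relaxed molecules of the two sides at ωB97M-V/def2-TZVP//B3LYP-D3(BJ)/def2-SVP in the gas phase on the shift away from the group path, -1.7 kcal/mol, is lower than that on the shift onto the substituted carbon path, 3.1 kcal/mol. Returning to the barriers, the barrier in electronic energy above the reactant at its lowest located minimum at B3LYP-D3(BJ)/def2-SVP in the gas phase on the shift onto the substituted carbon path, 15.0 kcal/mol, is higher than that on the shift away from the group path, 13.3 kcal/mol.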